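In `C[C@:7]1(c2ccc([N+](=O)[O-])cc2)[CH2:5][C:2](=O)[O:6]1>>C[C:7](c1ccc([N+](=O)[O-])cc1)=[CH2:5].O=[C:2]=[O:6]`, which bonds between the labelled atoms have to be made and broken, and what sits around them?

As drawn, from left to right, this step is a loss of carbon dioxide from a beta-lactone ([2+2] cycloreversion to an alkene).

Let us take the bonds one at a time. C5-C2 breaks, and C7-O6 breaks. These are two single bonds on opposite edges of the ring in the reactant. C5-C7 rises to a double bond, and O6-C2 rises to a double bond. These are the two remaining edges of that same ring, so no pair of atoms is joined here that was unconnected in the reactant.

Now look at what each labelled atom carries in the reactant. The ring has four atoms, running O6, C2, C5, C7 and closing back to O6. C2 is the carbonyl carbon of the lactone: it has a doubly bonded oxygen outside the ring, plus its single bonds to O6 and C5. C5 is a methylene group between C2 and C7. C7 is a stereocentre with four different partners: O6, C5, a methyl group and a phenyl ring. That phenyl ring has a nitro group para to C7, drawn with a positive nitrogen and a negative oxygen, and the molecule as a whole is neutral. No bond of the methyl group, the phenyl ring or the nitro group is among those that change.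

Two molecules leave the step. The alkene has the new double bond C5-C7, with C5 now a terminal methylene and C7 bearing the methyl group and the aryl ring, no oxygen, and no stereocentre. In carbon dioxide, C2 now has double bonds to O6 and to the oxygen it carried from the start.

Counted from the reactant at its lowest located minimum: electronic energies, gas phase, geometries from B3LYP-D3(BJ)/def2-SVP throughout. Between M06-2X/def2-TZVP and ωB97M-V/def2-TZVP this step's barrier moves by -0.7 kcal/mol: from 40.1 kcal/mol to 39.4 kcal/mol. For that change the class's median is -0.6 kcal/mol over 166 steps computed alike; eight of ten lie between -1.2 kcal/mol and 0.0 kcal/mol; this step lies inside that span. Add the class's median to a barrier at M06-2X/def2-TZVP: in eight of ten or more of these steps the sum lay within 0.6 kcal/mol of the barrier at ωB97M-V/def2-TZVP; on a next step of the class allow for as much. For this step too the sum came within the allowance: 39.5 kcal/mol, 0.1 kcal/mol from its barrier at ωB97M-V/def2-TZVP.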